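The bonds to be made and broken here all join carbon to carbon, and the labels in the drawn reaction name them: `O=[CH:4][CH2:3]O.N/[CH:5]=[CH:9]/N>>N[C@H:5]([CH:4]=O)[C@H:9](N)[CH2:3]O`. Its class: steps of two public data sets, computed anew, in which bonds between the same elements form, break and change their order in the same pattern. C3-C9 forms, C4-C5 forms, C3-C4 breaks, and C9-C5 drops to a single bond. One molecule, `O=[CH:4][CH2:3]O`, is glycolaldehyde, a chain of two carbons: C4 is the aldehyde carbon, with its double bond to oxygen and one hydrogen, and C3 is the carbon next to it, with a hydroxyl group and two hydrogens. The other molecule, `N/[CH:5]=[CH:9]/N`, is an ethene with one amino group on each carbon, the two groups drawn trans across the double bond: C5 carries an amino group and one hydrogen, and C9 carries the other amino group and one hydrogen. The two carbons of glycolaldehyde part company and land on opposite ends of the ethene: C3 on C9, C4 on C5. At the saddle point the reacting atoms C3, C4, C5 and C9 form a ring of four atoms. Every hydrogen stays on the carbon that carries it in the drawing. The aldehyde oxygen stays on C4, the hydroxyl group on C3, and the amino groups on C5 and C9. The product, `N[C@H:5]([CH:4]=O)[C@H:9](N)[CH2:3]O`, is an open chain of four carbons, running C3, C9, C5, C4: C5 now bears the aldehyde carbon C4 beside its amino group and hydrogen, C9 now bears C3 with its hydroxyl group beside its own amino group and hydrogen, and both C5 and C9 are drawn as stereocentres. Counted from the separated molecules: electronic energies, gas phase, geometries from B3LYP-D3(BJ)/def2-SVP throughout. From B3LYP/def2-SVP to B3LYP-D3(BJ)/def2-SVP this step's barrier goes from 51.7 kcal/mol to 45.0 kcal/mol: by -6.7 kcal/mol. That move has a median of -7.1 kcal/mol in its class (189 steps computed alike) and runs from -8.6 kcal/mol to -5.6 kcal/mol in eight of ten: this step lies inside that span. For a next step of this class computed alike: add the class's median to the barrier at B3LYP/def2-SVP and allow for 1.5 kcal/mol: in eight of ten or more of these steps the sum lay that near the barrier at B3LYP-D3(BJ)/def2-SVP. For this step too the sum came within the allowance: 44.6 kcal/mol, 0.4 kcal/mol from its barrier at B3LYP-D3(BJ)/def2-SVP; taken as it is, the barrier at B3LYP/def2-SVP misses that at B3LYP-D3(BJ)/def2-SVP by 6.7 kcal/mol; this step is itself among the 189 steps counted.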